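Question: for the closure `[H]/[N:1]=[CH:4]/[C:9](N)=[CH:2]\C>>C[CH:2]1[CH:4]2[NH:1][C:9]21N`, how high is the barrier, how long are the two forming bonds at the transition state, and where along the path does that transition state lie?

The forecaster thought at once of a conjugated chain being folded into two fused three-membered rings. The drawn structures show what that means. In `[H]/[N:1]=[CH:4]/[C:9](N)=[CH:2]\C` the atoms N1, C4, C9 and C2 follow one another in an open chain, with a double bond at either end of it, an amino group on C9 and a methyl group on C2. In `C[CH:2]1[CH:4]2[NH:1][C:9]21N` the link between C4 and C9 is kept and is shared by both small rings. C4-C2 forms and C9-N1 forms. C9-C2 drops to a single bond, and C4-N1 drops to a single bond. The four reacting atoms make up a ring of four at the transition state.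

The forecaster reasoned that the conjugation of the chain would be destroyed while two small rings are built in one motion. It reasoned that the chain would have to twist to bring its ends together, and that the overlap should be poor. The forecaster judged that the amino and methyl groups would offset none of this cost, so a high barrier was expected. The forecaster assumed that the product would lie high above the reactant, and it inferred that the transition state should look like the product. Both new bonds were expected to be on their way yet still stretched. The forecaster thought that the carbon-carbon contact would be the longer of the two, since it pictured the lone pair of the imine nitrogen pointing toward C9 once the chain had twisted.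

Now the calculation, geometry first. The saddle point has C4-C2 at 1.84 Å and C9-N1 at 2.07 Å at the transition state, and it carries a single imaginary frequency of 623i cm-1. The forecaster's guess that the carbon-carbon contact would be the longer of the two does not hold. The closed bicycle shows C4-C2 measuring 1.51 Å at the product end of the path and C9-N1 measuring 1.47 Å. To say how far each bond has come a convention is needed: the bond orders are of Wiberg's kind, in the IAO basis and the charges are IAO charges, at B3LYP-D3(BJ)/def2-SVP. The calculation gives a C4-C2 bond order of 0.64 at the transition state and a C9-N1 bond order of 0.39. In terms of progress, C4-C2 has covered 66% of the way to its product bond order, while C9-N1 has covered 40% of the way to its product bond order. For the pair, on average the two forming bonds stand at 53% of their change in bond order. The two old double bonds stand at a C9-C2 bond order of 1.10 and a C4-N1 bond order of 1.28. As for the course of the change, along the path the bonds change in one stage.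

For the energies, what follows is electronic energy at ωB97M-V/def2-TZVP on geometries from B3LYP-D3(BJ)/def2-SVP in the gas phase wherever nothing else is named, with each barrier counted from the minimum at the reactant end of the path. The calculation gives a 75.4 kcal/mol barrier in electronic energy above the minimum at the reactant end of the path at ωB97M-V/def2-TZVP//B3LYP-D3(BJ)/def2-SVP in the gas phase. Across the methods, on this one geometry the barrier in electronic energy above the minimum at the reactant end of the path in the gas phase comes to 74.8 kcal/mol at B3LYP-D3(BJ)/def2-SVP, 75.6 kcal/mol at M06-2X/def2-TZVP and 75.4 kcal/mol at ωB97M-V/def2-TZVP. The closure itself comes with a reaction energy of 37.2 kcal/mol in electronic energy between the minima at the two ends of the path at ωB97M-V/def2-TZVP//B3LYP-D3(BJ)/def2-SVP in the gas phase.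

The verdicts follow, item by item. On the height: the blind forecast of 62.0 kcal/mol for the barrier in electronic energy above the minimum at the reactant end of the path at ωB97M-V/def2-TZVP//B3LYP-D3(BJ)/def2-SVP in the gas phase came out 13.4 kcal/mol too low. On the carbon-carbon distance: the blind forecast of 2.10 Å for C4-C2 at the transition state came out 0.26 Å too long. On the carbon-nitrogen distance: the forecast of 1.95 Å for C9-N1 came out 0.12 Å too short, which counts as a hit. On the place of the saddle point along the path: the blind forecast that the transition state would be late does not hold: the transition state is central.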